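`Clc1ccc([C@H:5]([CH2:7][CH:3]=[CH2:2])[CH:8]=[CH2:9])cc1>>Clc1ccc(/[CH:5]=[CH:8]/[CH2:9][CH2:2][CH:3]=[CH2:7])cc1`

`c1ccc(O[C@H:5]([CH2:7][CH:3]=[CH2:2])[CH:8]=[CH2:9])cc1>>c1ccc(O/[CH:5]=[CH:8]/[CH2:9][CH2:2][CH:3]=[CH2:7])cc1`

Each of the two reactions drawn here, read from left to right, is a Cope rearrangement.

The 4-chlorophenyl member and the phenoxy member share one reacting skeleton: a chain of six carbons, C2, C3, C7, C5, C8 and C9, with a terminal double bond at each end, C2-C3 and C8-C9. C5 is the branch point of each reactant and carries C7, C8, one hydrogen and the varied group. In both reactions a new bond, C2-C9, forms between the two terminal carbons, and C7-C5 breaks in the same step. The reacting atoms form a ring of six atoms. As drawn, C3-C7 and C5-C8 each rise to a double bond, while C2-C3 and C8-C9 each drop to a single bond. The one group that is changed stands on C5, an atom that loses a bond. In the 4-chlorophenyl member, C5 is bonded to a carbon of a benzene ring with chlorine on the opposite ring carbon. In the phenoxy member, C5 is bonded to an oxygen, which in turn is bonded to an unsubstituted phenyl ring. Each product is an open chain: a terminal double bond, C3-C7, then the two methylene carbons C2 and C9, then a trans double bond, C5-C8, with the varied group on C5.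

The barriers are told in electronic energy, in the gas phase; two barriers that lie 1.0 kcal/mol or less apart count as too close to call; both levels are asked on one set of geometries, optimised at B3LYP-D3(BJ)/def2-SVP; a barrier means, for both members, the height above the reactant at its lowest located minimum.

The 4-chlorophenyl member's barrier stands at 27.9 kcal/mol and the phenoxy member's at 31.8 kcal/mol at B3LYP-D3(BJ)/def2-SVP; the 4-chlorophenyl member's is the lower by 3.9 kcal/mol.

At B3LYP-D3(BJ)/def2-TZVP the barrier is 28.0 kcal/mol for the 4-chlorophenyl member and 32.0 kcal/mol for the phenoxy member; the gap is 4.0 kcal/mol, and the lower barrier is the 4-chlorophenyl member's.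

From B3LYP-D3(BJ)/def2-SVP to B3LYP-D3(BJ)/def2-TZVP the 4-chlorophenyl member's barrier moves by +0.1 kcal/mol and the phenoxy member's by +0.2 kcal/mol: the gap (the phenoxy member's barrier less the 4-chlorophenyl member's) goes from +3.9 kcal/mol to +4.0 kcal/mol and so moves by 0.1 kcal/mol.

With 249 pairs of 192 reactions of this class counted, the same change of level moves a barrier by 0.4 kcal/mol in the median and a pair's gap by 0.3 kcal/mol, sizes without sign; eight of ten gaps move by 0.6 kcal/mol or less; 150 of the pairs have a gap that is called at B3LYP-D3(BJ)/def2-SVP: at B3LYP-D3(BJ)/def2-TZVP the order is kept in 140 of these, turned round in none and too close to call in 10; this pair is among those counted.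

Turning to a further pair of the class, carry the gap over from B3LYP-D3(BJ)/def2-SVP to B3LYP-D3(BJ)/def2-TZVP unchanged and allow 0.6 kcal/mol, which covers eight cases of ten; a single barrier moves further, though by less than twice as much: 0.4 kcal/mol in the median against 0.3 kcal/mol; none of these numbers says how accurate either level is.

With 0.1 kcal/mol, the move of this pair's gap lies within the 0.6 kcal/mol that eight of ten keep; and the order stands: the lower barrier is the 4-chlorophenyl member's at B3LYP-D3(BJ)/def2-SVP and at B3LYP-D3(BJ)/def2-TZVP.

How often such an estimate holds was counted on some computed cases of the class; for further cases it may hold less often.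

For steps of this kind the more reliable ωB97M-V/def2-TZVP puts the barrier about 7 kcal/mol higher than B3LYP-D3(BJ)/def2-TZVP does.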